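Two molecules are drawn: propene, and a four-membered ring of two carbons and two nitrogens whose one ring carbon carries an exocyclic imine group with its own hydrogen.

`C[CH:6]=[CH2:1].C1N[C:4](=[NH:2])[NH:9]1>>C[CH:6]([CH3:1])[NH:9]CN[C:4]#[N:2]`

The product is an open chain, an isopropyl amine joined through a methylene group to a cyanamide end. C1-H2 and C6-N9 form; N2-H2 and N9-C4 break. The reacting atoms form a ring of six atoms at the transition state. In the calculation, at the reactant end of the path the two partners lie side by side in one complex.

Atom by atom, the IAO charge, at B3LYP-D3(BJ)/def2-SVP, in e at the reactant end of the path, then at the transition state, then at the product end: H2 0.24, 0.22, 0.13; N2 -0.53, -0.49, -0.31; C4 0.34, 0.26, 0.19; N9 -0.41, -0.31, -0.39; C6 -0.10, 0.04, 0.02; C1 -0.31, -0.48, -0.40.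

C1 is the methylene end of propene, the carbon that takes up the imine hydrogen H2, and among the named atoms C1 has become more negative by 0.17 e on the way to the transition state, more than any other. Its neighbour C6 is the inner alkene carbon, which carries the methyl group and meets the ring nitrogen N9; among the named atoms C6 has become more positive by 0.14 e on the way to the transition state, more than any other. For propene as one partner and the imine-bearing ring as the other, neither partner's net charge reaches 0.05 e at the transition state.

Bond by bond, the Wiberg order (IAO basis, at B3LYP-D3(BJ)/def2-SVP) at the reactant end of the path, the transition state, the product end: C1-H2 0.01, 0.49, 0.96; C6-N9 0.00, 0.51, 0.98; N2-H2 0.90, 0.39, 0.00; N9-C4 1.03, 0.74, 0.00; C4-N2 1.81, 2.12, 2.74; C6-C1 1.96, 1.28, 1.00.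

N2-H2 is the bond from the exocyclic imine nitrogen to its hydrogen, and N9-C4 is the ring bond between a ring nitrogen and the imine carbon. The computed orders show that of the bonds that form or break, N2-H2, which breaks, has come furthest at the transition state, 56% of its change in bond order, and N9-C4, which breaks, least, 29%.

Reactant end of the path, transition state, product end: in that order, the sum of the Wiberg orders of the changing bonds that end at one atom: C1 (C1-H2 and C6-C1): 1.97, 1.77, 1.96, the transition state's the lowest of the three; C6 (C6-N9 and C6-C1): 1.96, 1.79, 1.98, the transition state's the lowest of the three.

For the addition of the ring's nitrogen and hydrogen across the alkene of propene, the calculation gives a barrier in electronic energy above the separated molecules at ωB97M-V/def2-TZVP//B3LYP-D3(BJ)/def2-SVP in the gas phase that comes to 55.8 kcal/mol.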